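I start with the drawing: `C[C@H:2]([CH:9]=[CH2:6])[CH2:1][C:8](c1ccccc1)=[CH2:3]>>C/[CH:2]=[CH:9]\[CH2:6][CH2:3][C:8](c1ccccc1)=[CH2:1]`. A methyl group sits on C2. C2 also carries C9, and the double bond runs from C9 to C6. A phenyl group sits on C8, and C8 has its double bond to C3. C1 links C8 to C2.

Now I commit to the bonds. C6-C3 forms and C2-C1 breaks. C9-C2 rises to a double bond, and C1-C8 rises to a double bond. C6-C9 drops to a single bond, and C8-C3 drops to a single bond.

The step drawn here, read from left to right, is a Cope rearrangement.

The reacting atoms form a ring of six atoms at the transition state, and that ring is a boat.

What height should I put on this? The forecaster reasoned that the boat shape should add to the barrier of the parent diene. It expected the phenyl group on C8 to lower the barrier by stabilising the transition state. It thought the methyl group on C2 should lower it a little further by weakening C2-C1.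

And the energy of the whole step? The forecaster expected a gain from turning the terminal alkene into an internal one. It reasoned that the cis geometry and the lost branch point should offset part of that gain. It concluded that the step should run downhill.

Now I need a real number. What follows is electronic energy at ωB97M-V/def2-TZVP on geometries from B3LYP-D3(BJ)/def2-SVP in the gas phase wherever nothing else is named, with each barrier counted from the reactant at its lowest located minimum.

For the boat I take a barrier in electronic energy above the reactant at its lowest located minimum at ωB97M-V/def2-TZVP//B3LYP-D3(BJ)/def2-SVP in the gas phase that comes to 45.6 kcal/mol. On the height of the climb, the blind forecast of 37.0 kcal/mol for the barrier in electronic energy above the reactant at its lowest located minimum at ωB97M-V/def2-TZVP//B3LYP-D3(BJ)/def2-SVP in the gas phase lies 8.6 kcal/mol under the calculated value.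

Next I change the kind of energy. Zero-point energy is the vibrational energy that a molecule keeps even in its lowest state. With that term in, I have a barrier in electronic energy with zero-point energy above the reactant at its lowest located minimum at ωB97M-V/def2-TZVP//B3LYP-D3(BJ)/def2-SVP in the gas phase that comes to 44.6 kcal/mol. Enthalpy comes next, as a barrier in enthalpy above the reactant at its lowest located minimum at ωB97M-V/def2-TZVP//B3LYP-D3(BJ)/def2-SVP in the gas phase that comes to 44.0 kcal/mol. Then I reach a barrier in free energy (harmonic, 1 atm) above the reactant at its lowest located minimum at ωB97M-V/def2-TZVP//B3LYP-D3(BJ)/def2-SVP in the gas phase that comes to 46.1 kcal/mol. The other standard state gives a barrier in free energy (harmonic, 1 M) above the reactant at its lowest located minimum at ωB97M-V/def2-TZVP//B3LYP-D3(BJ)/def2-SVP in the gas phase that comes to 46.1 kcal/mol. The treatment of the low modes brings me to a barrier in free energy (low modes after Grimme, 1 atm) above the reactant at its lowest located minimum at ωB97M-V/def2-TZVP//B3LYP-D3(BJ)/def2-SVP in the gas phase that comes to 45.5 kcal/mol. With the standard state changed again, I arrive at a barrier in free energy (low modes after Grimme, 1 M) above the reactant at its lowest located minimum at ωB97M-V/def2-TZVP//B3LYP-D3(BJ)/def2-SVP in the gas phase that comes to 45.5 kcal/mol.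

From where do I count? The minimum at the reactant end of the path is a starting point of its own, and from there I have a barrier in electronic energy above the minimum at the reactant end of the path at ωB97M-V/def2-TZVP//B3LYP-D3(BJ)/def2-SVP in the gas phase that comes to 45.1 kcal/mol.

Where does the step lead? I note a -1.2 kcal/mol reaction energy in electronic energy between the minima at the two ends of the path at B3LYP-D3(BJ)/def2-SVP in the gas phase. The path ends with a -0.2 kcal/mol reaction energy in electronic energy between the minima at the two ends of the path at ωB97M-V/def2-TZVP//B3LYP-D3(BJ)/def2-SVP in the gas phase. I also get a 0.1 kcal/mol reaction energy in electronic energy between the separate, relaxed molecules of the two sides at ωB97M-V/def2-TZVP//B3LYP-D3(BJ)/def2-SVP in the gas phase. The blind forecast of -2.5 kcal/mol for the reaction energy in electronic energy between the separate, relaxed molecules of the two sides at ωB97M-V/def2-TZVP//B3LYP-D3(BJ)/def2-SVP in the gas phase lies 2.6 kcal/mol under the calculated value.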